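`CO[C:5](=[O:3])[N-:6][N+:7]#[C:8]c1ccc(F)cc1>>CO[c:5]1[o:3][c:8](-c2ccc(F)cc2)[n:7][n:6]1`

`CO[C:5](=[O:3])[N-:6][N+:7]#[C:8]c1ccc(C(F)(F)F)cc1>>CO[c:5]1[o:3][c:8](-c2ccc(C(F)(F)F)cc2)[n:7][n:6]1`

The two reactions shown share their class: either one, taken from left to right as drawn, is a ring closure of an N-acyl nitrile imine to a 1,3,4-oxadiazole.

In both the 4-fluorophenyl member and the 4-(trifluoromethyl)phenyl member, the same five labelled atoms carry every change of bonding. Each reaction has one molecule on either side, and no atom is gained or lost. The left-hand side of each is an open chain: a methoxy group and the oxygen O3 stand on C5, with O3 doubly bonded to C5; C5 is joined to N6, which has a formal negative charge; N6 is joined to N7, which has a formal positive charge; and N7 is triply bonded to C8. The right-hand side of each is one five-membered ring with no formal charges. Around that ring, O3 is joined to C5, C5 to N6, N6 to N7, N7 to C8, and C8 back to O3. The one new bond is C8-O3, which closes the ring, and no connection between two atoms is gone. In the ring as written with alternating bonds, C5-O3 drops to a single bond, N6-C5 rises to a double bond, and C8-N7 drops to a double bond. The one group that is changed is the aryl group on C8: 4-fluorophenyl in one member, 4-(trifluoromethyl)phenyl in the other. On both sides this group is bonded directly to C8, an atom whose bonds change. Within it, the fluorine or the trifluoromethyl group stands at the para position of the benzene ring, further off from the labelled atoms.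

The four numbers rest on the structures optimised at B3LYP-D3(BJ)/def2-SVP, on which the harmonic frequencies are computed at the same level; a difference of 1.0 kcal/mol or less is too close to call; above that, the lower reaction energy is the more negative or less positive one; either member's reaction energy is a difference between the reactant and the product, each at its lowest located minimum: right-hand side less left-hand side; what is compared throughout is the reaction energy at B3LYP-D3(BJ)/def2-SVP in the gas phase; each free energy is that of ideal gases at 1 atm and 298.15 K.

The reaction energies in electronic energy are -22.5 kcal/mol (the 4-fluorophenyl member) and -24.8 kcal/mol (the 4-(trifluoromethyl)phenyl member); the two differ by 2.3 kcal/mol, with the 4-(trifluoromethyl)phenyl member the lower.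

In free energy the reaction energy of the 4-fluorophenyl member is -18.8 kcal/mol and that of the 4-(trifluoromethyl)phenyl member -21.0 kcal/mol, so that the 4-(trifluoromethyl)phenyl member lies 2.2 kcal/mol lower.

Subtracting the 4-fluorophenyl member's reaction energy from the 4-(trifluoromethyl)phenyl member's gives the energy of a formal exchange: the 4-(trifluoromethyl)phenyl member's reaction forwards, the 4-fluorophenyl member's backwards.

Between electronic energy and free energy the shifts in reaction energy are +3.7 kcal/mol for the 4-fluorophenyl member, +3.8 kcal/mol for the 4-(trifluoromethyl)phenyl member; with its sign, the difference is -2.3 kcal/mol before and -2.2 kcal/mol after the change, 0.1 kcal/mol apart.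

The count for this class covers 56 pairs built from 53 reactions: by size, reaction energies shift by 3.7 kcal/mol in the median and differences change by 0.3 kcal/mol; eight in ten differences change by no more than 0.7 kcal/mol; for the 30 pairs that can be ranked in electronic energy, the ranking in free energy is the same in 29, reversed in none and too close to call in 1; this pair was itself counted.

In the case of one more pair from this class, estimate the difference in free energy by the one in electronic energy; eight times out of ten the two lie within 0.7 kcal/mol; the lower member stays the lower in 29 of 30 pairs that can be ranked; for a single reaction energy the median shift is 3.7 kcal/mol, two times the difference's 0.3 kcal/mol or more; the accuracy of the harmonic treatment is not what these counts test.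

This pair's own difference changes by 0.1 kcal/mol between the two settings, within the rule's 0.7 kcal/mol; in electronic energy as in free energy, the lower reaction energy belongs to the 4-(trifluoromethyl)phenyl member.

How often such an estimate holds was counted on some computed cases of the class; for further cases it may hold less often.

The electronic reaction energies are better taken from ωB97M-V/def2-TZVP, which on the same geometries gives -31.2 kcal/mol for the 4-fluorophenyl member and -34.9 kcal/mol for the 4-(trifluoromethyl)phenyl member.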